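What sits on the reacting atoms? In `C[C@@H:9](c1ccoc1)[OH:8].C1CC1[N:6]=[CH2:4]>>C[C:9](c1ccoc1)=[O:8].C1CC1[NH:6][CH3:4]` the carbon C9 carries a methyl group, a furan ring, the hydroxyl oxygen O8 and the hydrogen H9, while the imine has a methylene end at C4 and a cyclopropyl ring on N6. As drawn, from left to right, this step is an uncatalysed transfer of two hydrogens from an alcohol to an imine. Two bonds must form, H9-C4 and H8-N6, and two must break, H9-C9 and O8-H8. C9-O8 rises to a double bond and C4-N6 drops to a single bond.

What could be said before any calculation? The forecaster reasoned that the new carbon-oxygen double bond would be very strong and that the imine would be a weak acceptor bond. It reasoned that dehydrogenating the alcohol would itself cost energy, and that only the imine hydrogenation would pay for it. The forecaster concluded that the reaction would be moderately exothermic. The forecaster expected H9 to move like a hydride between two weakly polarised carbons. It thought that neither partner would stabilise the resulting charge separation well. It expected the imine to be a weak electrophile without activation. It expected the furan ring to lower the barrier a little, and concluded that the step would stay demanding.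

One thing has to be fixed before any height is quoted: unless something else is named, an energy here is an electronic energy at ωB97M-V/def2-TZVP on geometries from B3LYP-D3(BJ)/def2-SVP in the gas phase and a barrier is counted from the separated molecules. The calculation finds a 28.2 kcal/mol barrier above the separated molecules, in electronic energy at ωB97M-V/def2-TZVP//B3LYP-D3(BJ)/def2-SVP in the gas phase. The blind forecast of 33.0 kcal/mol for the barrier in electronic energy above the separated molecules at ωB97M-V/def2-TZVP//B3LYP-D3(BJ)/def2-SVP in the gas phase came out 4.8 kcal/mol too high.

Is that bare number the whole answer? Zero-point energy comes next, and with it the saddle point stands at a 25.2 kcal/mol barrier above the separated molecules, in electronic energy with zero-point energy at ωB97M-V/def2-TZVP//B3LYP-D3(BJ)/def2-SVP in the gas phase. The enthalpy of activation is the enthalpy difference between the transition state and the starting point: electronic energy plus zero-point and thermal energy and the pressure-volume term. Here it comes to a 24.7 kcal/mol barrier above the separated molecules, in enthalpy at ωB97M-V/def2-TZVP//B3LYP-D3(BJ)/def2-SVP in the gas phase. Free energy brings a 36.9 kcal/mol barrier above the separated molecules, in free energy (harmonic, 1 atm) at ωB97M-V/def2-TZVP//B3LYP-D3(BJ)/def2-SVP in the gas phase. What of the softest vibrations? Their separate treatment brings a 38.2 kcal/mol barrier above the separated molecules, in free energy (low modes after Grimme, 1 atm) at ωB97M-V/def2-TZVP//B3LYP-D3(BJ)/def2-SVP in the gas phase. The standard state is one further choice, and it gives a 35.0 kcal/mol barrier above the separated molecules, in free energy (harmonic, 1 M) at ωB97M-V/def2-TZVP//B3LYP-D3(BJ)/def2-SVP in the gas phase and a 36.3 kcal/mol barrier above the separated molecules, in free energy (low modes after Grimme, 1 M) at ωB97M-V/def2-TZVP//B3LYP-D3(BJ)/def2-SVP in the gas phase.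

From where should the count begin? The two partners also form a complex, and the same saddle point then shows a 38.0 kcal/mol barrier above the complex of the two partners, in electronic energy at ωB97M-V/def2-TZVP//B3LYP-D3(BJ)/def2-SVP in the gas phase. That zero also gives a 35.2 kcal/mol barrier above the complex of the two partners, in free energy (harmonic, 1 atm) at ωB97M-V/def2-TZVP//B3LYP-D3(BJ)/def2-SVP in the gas phase. Counted from the complex of the two partners the barrier in electronic energy at B3LYP-D3(BJ)/def2-SVP in the gas phase is 14.1 kcal/mol higher than counted from the separated molecules. The depth of the complex is no sharp number here: in a double-zeta basis close partners borrow each other's basis functions, and that lowers both the complex and the transition state by a few kcal/mol against the separated molecules.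

And where does the step lead? The path ends with a reaction energy of -9.1 kcal/mol between the minima at the two ends of the path, in electronic energy at ωB97M-V/def2-TZVP//B3LYP-D3(BJ)/def2-SVP in the gas phase. The geometry calculation shows a reaction energy of -8.6 kcal/mol between the minima at the two ends of the path, in electronic energy at B3LYP-D3(BJ)/def2-SVP in the gas phase. The free molecules show a reaction energy of -13.7 kcal/mol between the separate, relaxed molecules of the two sides, in electronic energy at ωB97M-V/def2-TZVP//B3LYP-D3(BJ)/def2-SVP in the gas phase. The blind forecast of -8.0 kcal/mol for the reaction energy in electronic energy between the separate, relaxed molecules of the two sides at ωB97M-V/def2-TZVP//B3LYP-D3(BJ)/def2-SVP in the gas phase came out 5.7 kcal/mol too high.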